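Which bonds have to be made and broken in `C/[N:4]=[N+:8](\C)[N-:6]C(=O)C(F)(F)F.O=[N+]([O-])[CH:7]=[CH2:9]>>C[N:4]1[N:8](C)[N:6](C(=O)C(F)(F)F)[CH2:9][C@@H:7]1[N+](=O)[O-]`, and how high is the barrier of this step?

The step drawn here, read from left to right, is a 1,3-dipolar cycloaddition of an azimine to an alkene.

Two bonds have to be made: N4-C7 and N6-C9. Nothing breaks outright. N4-N8 drops to a single bond, and C7-C9 drops to a single bond.

Take the azimine on the left. It is a chain of three nitrogens: N4, N8 and N6. N4 carries a methyl group and is doubly bonded to N8. N8, the middle atom, carries another methyl group and the formal positive charge. N6 carries the formal negative charge and a trifluoroacetyl group, whose carbonyl carbon is bonded to N6 and to a trifluoromethyl group.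

The alkene on the right is nitroethene. C7 carries the nitro group and one hydrogen. C9 is a methylene end with two hydrogens and no other substituent. The nitro group is drawn with its own pair of formal charges, on its nitrogen and on one oxygen, and none of its bonds is among those that change.

The two ends of the nitrogen chain thus meet the two carbons of the alkene: N4 pairs with C7, which bears the nitro group, and N6 pairs with the methylene end C9.

The product holds a new saturated five-membered ring of N4, N8, N6, C9 and C7. The formal charges on N8 and N6 are gone, C9 is now a ring methylene, and C7, bearing the nitro group, a hydrogen, N4 and C9, is a stereocentre, drawn as one configuration.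

Barriers from the complex of the two partners, in electronic energy, in the gas phase, on geometries optimised at B3LYP-D3(BJ)/def2-SVP. This step's numbers are for its exo transition state. From the separated molecules this step's barrier at B3LYP-D3(BJ)/def2-SVP reads -1.2 kcal/mol: the minus sign means that the saddle point lies below them; they first bind to a complex 13.9 kcal/mol below them, and from that complex the barriers here are counted. One caution: in a basis of this size each partner borrows the other's basis functions once the two are close, which lowers the complex and the transition state by a few kcal/mol against the separated molecules (basis-set superposition). The barrier of this step: 12.7 kcal/mol at B3LYP-D3(BJ)/def2-SVP; 15.9 kcal/mol at B3LYP-D3(BJ)/def2-TZVP; the move, +3.2 kcal/mol. Among the 186 steps of its class computed alike the median move is +2.9 kcal/mol; between +2.0 kcal/mol and +3.9 kcal/mol lie eight of ten: this step lies inside that span. In eight of ten or more of these steps the class's median, added to the barrier at B3LYP-D3(BJ)/def2-SVP, gave the barrier at B3LYP-D3(BJ)/def2-TZVP to within 1.0 kcal/mol: on a next step of the class computed alike allow for that much. On this step itself 12.7 kcal/mol with the median added gives 15.6 kcal/mol, 0.3 kcal/mol from the 15.9 kcal/mol at B3LYP-D3(BJ)/def2-TZVP: within that allowance; without the median added the miss is 3.2 kcal/mol; this step is itself among the 186 steps counted.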